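For the step `Cc1ccc([C:10]#[N+:5][CH-:8]/[CH:9]=[C:7](/C)[CH3:1])cc1>>Cc1ccc(/[CH:10]=[N:5]/[CH:8]=[CH:9]\[C:7](C)=[CH2:1])cc1`, how high is the barrier, and which number does "the barrier" mean when one saddle point can be quoted in several ways?

H1 sits on C1, a methyl carbon, and C1 stands on C7 beside a second methyl group. C7 is double-bonded to C9, and C9 is joined to C8, the carbon with the formal negative charge. C8 is bonded to N5, which bears the formal positive charge and is triple-bonded to C10. C10 carries a benzene ring with a methyl group opposite it. As drawn, H1-C10 forms and H1-C1 breaks. C1-C7 rises to a double bond, C9-C8 rises to a double bond, C7-C9 drops to a single bond, and N5-C10 drops to a double bond. The hydrogen moves between C1 and C10, the two ends of the chain through C7, C9, C8 and N5.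

The step drawn here, read from left to right, is a [1,6] shift of hydrogen from a methyl group, cis to the dipole on the far carbon of the vinyl group, to the nitrile carbon of a C-vinyl nitrile ylide, giving a 2-azatriene.

Three things are open. How high does the saddle point stand in each kind of energy? From which point is the count made? Where does the step lead?

The setting, unless another is named: electronic energy, ωB97M-V/def2-TZVP//B3LYP-D3(BJ)/def2-SVP, the gas phase, with a barrier measured from the reactant at its lowest located minimum. For the bare electronic energy, the calculation gives a barrier that comes to 15.3 kcal/mol above the reactant at its lowest located minimum, in electronic energy at ωB97M-V/def2-TZVP//B3LYP-D3(BJ)/def2-SVP in the gas phase.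

Zero-point energy is the vibrational energy that a molecule keeps even at absolute zero. With that term included, the step has a barrier that comes to 13.1 kcal/mol above the reactant at its lowest located minimum, in electronic energy with zero-point energy at ωB97M-V/def2-TZVP//B3LYP-D3(BJ)/def2-SVP in the gas phase. Enthalpy is the next kind, and it brings a barrier that comes to 12.2 kcal/mol above the reactant at its lowest located minimum, in enthalpy at ωB97M-V/def2-TZVP//B3LYP-D3(BJ)/def2-SVP in the gas phase. Free energy in the harmonic treatment shows a barrier that comes to 14.8 kcal/mol above the reactant at its lowest located minimum, in free energy (harmonic, 1 atm) at ωB97M-V/def2-TZVP//B3LYP-D3(BJ)/def2-SVP in the gas phase. The treatment of low modes then brings a barrier that comes to 14.2 kcal/mol above the reactant at its lowest located minimum, in free energy (low modes after Grimme, 1 atm) at ωB97M-V/def2-TZVP//B3LYP-D3(BJ)/def2-SVP in the gas phase.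

What does the other standard state do to these two free energies? The harmonic treatment shows a barrier that comes to 14.8 kcal/mol above the reactant at its lowest located minimum, in free energy (harmonic, 1 M) at ωB97M-V/def2-TZVP//B3LYP-D3(BJ)/def2-SVP in the gas phase. With the treatment of low modes, the step has a barrier that comes to 14.2 kcal/mol above the reactant at its lowest located minimum, in free energy (low modes after Grimme, 1 M) at ωB97M-V/def2-TZVP//B3LYP-D3(BJ)/def2-SVP in the gas phase.

From where is all this counted? Each of these values starts from the reactant at its lowest located minimum. The minimum at the reactant end of the path is a starting point of its own, and from there the step has a barrier that comes to 13.7 kcal/mol above the minimum at the reactant end of the path, in electronic energy at ωB97M-V/def2-TZVP//B3LYP-D3(BJ)/def2-SVP in the gas phase.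

Where does the step lead? It ends at `[CH2:1]=[C:7](C)/[CH:9]=[CH:8]\[N:5]=[CH:10]\c1ccc(C)cc1`, with the new bond H1-C10 in place. The step has a reaction energy that comes to -18.4 kcal/mol between the minima at the two ends of the path, in electronic energy at B3LYP-D3(BJ)/def2-SVP in the gas phase. It also has a reaction energy that comes to -23.6 kcal/mol between the minima at the two ends of the path, in electronic energy at ωB97M-V/def2-TZVP//B3LYP-D3(BJ)/def2-SVP in the gas phase.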